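What sits on the atoms that react in `C[C:9](=[O:6])[N-:8][N+:1]#[C:5]c1cc(F)cc(F)c1>>C[c:9]1[o:6][c:5](-c2cc(F)cc(F)c2)[n:1][n:8]1`? C9 is the carbonyl carbon of an acetyl group: it bears a methyl group, is double-bonded to O6 and is singly bonded to N8. C5 bears a phenyl ring with two fluorine atoms, each meta to the ring carbon bonded to C5.

The step drawn here, read from left to right, is a ring closure of an N-acyl nitrile imine to a 1,3,4-oxadiazole.

What lies between those two groups? The atoms O6, C9, N8, N1 and C5 form an open chain of five atoms. N8 carries a formal negative charge and has two neighbours, C9 and N1. N1 carries a formal positive charge and is triple-bonded to C5. The molecule as a whole is neutral. O6 and C5 stand at the two ends of the chain, and no bond joins them in the reactant.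

Which bonds change? One bond forms, C5-O6, and no bond breaks. Three further bonds change their order, read here with the double bonds of the product's ring written as localised. C9-O6 drops to a single bond. N8-C9 rises to a double bond. C5-N1 changes from a triple bond to a double bond.

What is new in the product, `C[c:9]1[n:8][n:1][c:5](-c2cc(F)cc(F)c2)[o:6]1`? The new C5-O6 bond closes a five-membered ring of C9, O6, C5, N1 and N8. O6 is now the ring oxygen, bonded to both C5 and C9. Neither formal charge remains.

Are atoms gained or lost? Neither: there is one molecule on each side, and reactant and product are isomers. The methyl group and the fluorinated phenyl ring appear on both sides as they were drawn.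

B3LYP-D3(BJ)/def2-SVP, gas phase, for energies, geometries and harmonic frequencies alike; in this class one molecule passes through the saddle point, and both barriers count from the reactant at its lowest located minimum. Added here is the change in zero-point energy, the energy that a molecule's vibrations keep even at absolute zero. This reaction's barrier: 5.9 kcal/mol in electronic energy, 5.6 kcal/mol with zero-point energy; the correction is -0.3 kcal/mol. 97 reactions counted for the class: a median correction of -0.4 kcal/mol, four in five between -0.5 kcal/mol and -0.3 kcal/mol. For a further reaction of the class: its electronic barrier less 0.4 kcal/mol, margin 0.1 kcal/mol: enough in at least four of five counted reactions. For this reaction the median correction gives 5.5 kcal/mol, the computed barrier 5.6 kcal/mol: a gap of 0.1 kcal/mol, inside the margin.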